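The question is this: for the step `C1([C@@H](Sc2[c:1](N1)[cH:5][c:6](C(F)(F)F)cc2)c1cc(Br)ccc1OC)=S.[CH3:4]>>C(F)([C:6]1=CC=C2S[C@@H](c3cc(ccc3OC)Br)C(N[C:1]2[C@@H:5]1[CH3:4])=S)(F)F`, how high is the barrier, and how long is C5-C4 at the transition state?

A forecaster could see the structures, the bonds that change, the level, the medium and what was asked, and it could see no number of the calculation. In kind, the step is an attack of a small carbon radical at a carbon of a six-membered aromatic ring. In the substrate C5 carries a hydrogen and stands between C1, which bears the ring nitrogen, and C6, which bears the trifluoromethyl group. In the product C5 bears the methyl carbon C4. As drawn, C5-C4 forms, while C5-C1 and C6-C5 drop to single bonds.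

The forecaster expected the step to be only modestly exothermic, because the gain from the new bond would be partly paid for by the lost aromatic ring. It expected the unpaired electron to spread over C1, C6 and, mistakenly, the sulfur-bearing carbon (that carbon is meta to C5, and the electron reaches the CH para to C5 instead), and on that premise it reasoned that the nitrogen and sulfur lone pairs would stabilize the radical. It reasoned that the nitrogen would be a weak donor because its lone pair would be tied up with the thiocarbonyl group. The forecaster judged the methyl radical close to nucleophilic, so it expected the position next to the trifluoromethyl group to be slightly activated. The two neighbours of C5 should give some hindrance, and the forecaster expected attack from above the ring plane to limit that penalty. Overall it expected an electronic barrier similar to that of plain benzene or a little below it. The forecaster reasoned that joining two species into one would add a free-energy cost at the standard state. The forecaster reasoned that an exothermic step should have an early transition state with a long C5-C4.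

For the numbers, values are gas-phase free energy (1 atm, 298 K, low modes after Grimme), measured from the isolated molecules. The structures and energies were obtained with the neural network potential OrbMol v2.

This step has a barrier of 17.9 kcal/mol. The blind forecast of 16.5 kcal/mol for the barrier ended up 1.4 kcal/mol too low. It comes with a -5.9 kcal/mol reaction energy between the isolated, relaxed molecules of both sides. The barrier is that of a single starting conformer.

Now the geometry, beginning with the ring. The reactant has C5-C1 of length 1.39 Å in the path's first minimum and C6-C5 measuring 1.38 Å at the reactant end. The transition state shows C5-C1 measuring 1.41 Å at the transition state and C6-C5 measuring 1.41 Å at the transition state. The product shows C5-C1 of length 1.50 Å at the end of the path, C6-C5 measuring 1.50 Å at the path's end and C5-C4 measuring 1.55 Å at the path's end. For the new bond at the saddle point, the optimised structure has C5-C4 of length 2.20 Å at the saddle. The forecast of 2.30 Å for C5-C4 came out 0.10 Å too long. The potential mimics ωB97M-V with def2-TZVPD. To match DFT on like steps, the energy of the separated reactants was raised by four tenths of a kcal/mol.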